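`[H]/N=C1/[C-:8](C)[CH2:3][N+:1]1=[CH2:7]`

One bond has to break here, C3-N1, and nothing new has to be made between atoms that were apart. The starting material is `[H]/N=C1/[C-:8](C)[CH2:3][N+:1]1=[CH2:7]`. It holds a four-membered ring made of N1, C3, C8 and the carbon that carries the imine nitrogen. N1 is drawn with a positive charge and bears an exocyclic methylene group, C7. C8 is drawn with a negative charge and bears a methyl group. The product is the open chain `[H]/N=C(/[C:8](C)=[CH2:3])[N:1]=[CH2:7]`. In it C3 has become a terminal methylene carbon, and N1 is neutral and still attached to C7 and to the imine carbon.

Reading the two drawings side by side, C3-N1 breaks and C8-C3 rises to a double bond. The two formal charges of the ring are gone in the chain. The bond C7-N1 is drawn double on both sides.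

That leaves several things open for somebody who wants to know what this ring opening costs. How high is the climb? Where along the way does the top of the hill lie? How long is the ring bond at the points that the calculation follows, and how much bonding is left in it there? Does the path show one stage or several?

Two conventions come in ahead of the numbers. For the energies, what follows is electronic energy at B3LYP-D3(BJ)/def2-SVP in the gas phase wherever nothing else is named, with each barrier counted from the minimum at the reactant end of the path. For the bonding, the charges are IAO charges and the bond orders are of Wiberg's kind, in the IAO basis.

The thing to look at near the reactant end is the ring bond between the methylene carbon and the charged nitrogen, together with the energy spent so far. In the calculation, 4% into the stretch of the path in which the bonds change, the electronic energy at B3LYP-D3(BJ)/def2-SVP in the gas phase stands at 7.0 kcal/mol above the minimum at the reactant end of the path; C3-N1 is 1.58 Å long (bond order 0.88).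

Next comes the question of where the summit sits. On the computed path, the transition state lies at 34% of the stretch of the path in which the bonds change, and judged by how far the bond changes have come, the transition state is early. As for its overall form, the path runs in one stage.

The height of that summit is what decides whether the ring is something one can hold on to. The path's own level yields a 13.8 kcal/mol barrier in electronic energy above the minimum at the reactant end of the path at B3LYP-D3(BJ)/def2-SVP in the gas phase. A single-point check on the same geometries yields a 14.3 kcal/mol barrier in electronic energy above the minimum at the reactant end of the path at ωB97M-V/def2-TZVP//B3LYP-D3(BJ)/def2-SVP in the gas phase.

How far along does the breaking bond pass its midpoint? The bond-order analysis says that C3-N1 reaches half of its change at 43% of the stretch of the path in which the bonds change.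

The last place to look is on the product side of the summit, again at the distance between the methylene carbon and the nitrogen and at the bonding that remains between them. There, 49% into the stretch of the path in which the bonds change, the electronic energy at B3LYP-D3(BJ)/def2-SVP in the gas phase stands at 11.0 kcal/mol above the minimum at the reactant end of the path; C3-N1 is 1.93 Å long (bond order 0.40).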